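The drawing holds two small molecules and the ring that they make: `Clc1ccc(/[CH:8]=[S+:2]/[O-:9])cc1.Cl[C:5]#[CH:3]>>Clc1ccc([C@H:8]2[S:2][O:9][CH:3]=[C:5]2Cl)cc1`. In the left-hand molecule C8 carries one hydrogen and a phenyl ring with a chlorine atom opposite the point of attachment, and C8 is double-bonded to S2. S2 bears a formal positive charge, and O9, the only other atom on S2, bears a formal negative charge. So a chain of three atoms, C8, S2 and O9, has a carbon at one end and an oxygen at the other. In the second molecule a triple bond joins C5, which carries a chlorine atom, to C3, which carries a hydrogen.

As drawn, from left to right, this step is a 1,3-dipolar cycloaddition of a sulfine (a thiocarbonyl oxide) to an alkyne.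

On the right, the product as drawn holds a five-membered ring. Its members, in order round the ring, are C8, S2, O9, C3 and C5. The chlorine atom still stands on C5, the hydrogen on C3 and the chlorinated phenyl ring on C8. Both formal charges are gone. Two bonds form: C8-C5 joins the carbon end of the chain to the chlorine-bearing alkyne carbon, and O9-C3 joins the oxygen end to the hydrogen-bearing one. C8-S2 drops to a single bond, and C5-C3, triple on the left, is a double bond on the right.

From here on the calculation speaks. Energies are given in electronic energy at B3LYP-D3(BJ)/def2-SVP in the gas phase, unless something else is named, and a barrier is counted from the complex of the two partners. The bond orders are of Wiberg's kind, in the IAO basis. The atoms to look at are C8 with C5, and O9 with C3. In the calculation, 4% into the stretch of the path in which the bonds change, the electronic energy at B3LYP-D3(BJ)/def2-SVP in the gas phase stands at 10.1 kcal/mol above the complex of the two partners; C8-C5 is 2.63 Å long (bond order 0.07), O9-C3 is 2.39 Å long (0.09).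

Where on this path does the transition state lie? The transition state comes at 34% of the stretch of the path in which the bonds change. Judged by how far the bond changes have come, the transition state is early.

How high is it? The calculation gives a 17.3 kcal/mol barrier in electronic energy above the complex of the two partners at B3LYP-D3(BJ)/def2-SVP in the gas phase. Beside it stands a 24.2 kcal/mol barrier in electronic energy above the complex of the two partners at ωB97M-V/def2-TZVP//B3LYP-D3(BJ)/def2-SVP in the gas phase.

Do C8-C5 and O9-C3 change together, or one after the other? Along the path C8-C5 and O9-C3 change together. C8-C5 reaches half of its change at 49% of the stretch of the path in which the bonds change, and O9-C3 reaches half of its change at 51% of that stretch.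

How many stages does the path have? The path has a single stage.

The atoms C8, C5, O9 and C3 come up once more. Along the path, 50% into the stretch of the path in which the bonds change, the electronic energy at B3LYP-D3(BJ)/def2-SVP in the gas phase stands at 12.3 kcal/mol above the complex of the two partners; C8-C5 is 2.11 Å long (bond order 0.52), O9-C3 is 1.93 Å long (0.56).

The point at 50% of that stretch is not the path's end: its energy stands 71.2 kcal/mol above the minimum at the product end of the path. For the step the calculation finds a reaction energy of -58.9 kcal/mol in electronic energy between the minima at the two ends of the path at B3LYP-D3(BJ)/def2-SVP in the gas phase. A basis as small as def2-SVP describes oxidised sulfur poorly. B3LYP-D3(BJ)/def2-SVP puts this step's reaction energy too low: on the same geometries ωB97M-V/def2-TZVP gives -52.3 kcal/mol.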